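A: Which bonds form and which break in `NC1C(=O)[O:2][C:6]([CH2:12]O)=[CH:5]1>>NC1C(=O)[O+:2]=[C-:6][CH:5]1[CH2:12]O`? Call this the first reaction. C12-C5 forms and C12-C6 breaks.
B: What is the molecule at the start?
A: A lactone with a ring of five atoms. The ring runs from O2 to C6, on to C5, then through the carbon that bears the amino group and through the carbonyl carbon back to O2. C6 carries the hydroxymethyl group, whose carbon is C12. C6 is also drawn with a double bond to C5.
B: Then the hydroxymethyl group moves from one ring carbon to the neighbouring one?
A: Yes. C12 leaves C6 and is bonded to C5 in the product, and its hydroxyl group is untouched. C6-C5 drops to a single bond, and C6-O2 rises to a double bond.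
B: What is there at the end that was absent at the start?
A: Formal charges. In the product O2 is drawn positive and C6 negative. C6 is bonded only to its two ring neighbours, O2 and C5. C5 now has four single bonds: to C6, to C12, to the carbon with the amino group and to its hydrogen. The ring still counts five atoms, and the amino group and the carbonyl group stay where they were.
B: And the shape at the saddle point?
A: Three of the four labelled atoms form a ring there, and a bond that changes lies outside it.
B: Now the other one. Which bonds change?
A: `C[CH:4]1[NH:9][C:1](=O)[CH2:7]1>>[H]/[N:9]=[CH:4]/C.O=[C:1]=[CH2:7]` is the second reaction. C4-C7 breaks and N9-C1 breaks. No bond forms.
B: The reactant?
A: A lactam with a ring of four atoms. Going round, the ring atoms are C4, N9, C1 and C7. C4 bears a methyl group and a hydrogen, N9 bears a hydrogen, C1 bears the carbonyl oxygen, and C7 is a methylene carbon.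
B: The two bonds that break share no atom. Does the ring fall into two pieces?
A: It does. C4 remains bonded to N9, and C4-N9 rises to a double bond. That piece is an imine, which keeps the methyl group on C4 and the hydrogen on N9. C7 remains bonded to C1, and C7-C1 rises to a double bond. That piece is ketene, in which C1 holds a double bond to oxygen and a double bond to C7.
B: And its saddle point?
A: The reacting atoms form a ring of four atoms.
B: Where are the two alike, going by the drawings?
A: Each starts from one cyclic molecule in which a carbonyl carbon is bonded to a ring heteroatom. Each molecule contains nitrogen. In each, a carbon-carbon single bond breaks, and a bond from a ring carbon to the ring heteroatom becomes double.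
B: And where do they part?
A: One ring has five atoms and survives; the other has four and is taken apart. One product is drawn with formal charges; the two fragments of the other reaction are drawn with none. One reaction makes a new carbon-carbon bond; the other makes no new bond at all. Ring heteroatom and side groups differ too: oxygen in one ring and nitrogen in the other, amino and hydroxymethyl groups on one ring and a methyl group on the other.
B: And if we count molecules and look for hydrogens among the reacting atoms?
A: By that count, the second reaction's one reactant molecule ends as two molecules, the first reaction's stays one; in neither is a hydrogen among the atoms whose bonds form or break.
B: How high is each barrier, and in which kinds of energy?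
A: All barriers here stand at ωB97M-V/def2-TZVP on geometries from B3LYP-D3(BJ)/def2-SVP in the gas phase; each barrier is counted from the minimum at the reactant end of the path. Zero-point and thermal terms come from the frequencies at B3LYP-D3(BJ)/def2-SVP, at 298.15 K. For the first reaction, in kcal/mol: 73.0 in electronic energy, 71.3 with zero-point energy, 71.1 as an enthalpy, 71.5 as a free energy (harmonic, 1 atm), 71.5 as a free energy (low modes after Grimme, 1 M). From electronic energy to free energy, the second reaction's barrier in kcal/mol reads 69.1, 66.0 (zero-point energy added), 66.4 (enthalpy), 65.6 (free energy, harmonic, 1 atm), 65.6 (free energy, low modes after Grimme, 1 M).
B: What does the zero-point energy do to each?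
A: In the calculation, adding zero-point energy moves the second reaction's barrier by -3.1 kcal/mol and the first reaction's by -1.7 kcal/mol: the second reaction's step is the lower by 1.4 kcal/mol.
B: And the step from enthalpy to free energy?
A: There, going from enthalpy to free energy (harmonic, 1 atm) moves the first reaction's barrier by +0.4 kcal/mol and the second reaction's by -0.8 kcal/mol: the first reaction's step is the higher by 1.2 kcal/mol.
B: How do these zero-point steps stand among other computed reactions of their own kind?
A: Set beside its own kind, the first reaction's zero-point step, -1.7 kcal/mol, lies between the first and the last tenth of the 5,363 computed reactions in which one molecule stays one: median -2.2 kcal/mol, first and last tenth -3.9 kcal/mol and -0.9 kcal/mol. -3.1 kcal/mol is the second reaction's zero-point step; the 1,588 computed reactions in which one molecule ends as more have a median of -4.2 kcal/mol, with the first tenth at -6.1 kcal/mol and the last at -2.3 kcal/mol: it lies between the two tenths.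
B: The fifth kind of energy changes the standard state. What does that do here?
A: A move of the standard state from 1 atm to 1 M changes neither free-energy barrier: one species goes in and one saddle point comes out in each reaction.
B: Which barrier stands above the other, at the start of the walk and at its end?
A: Across the five kinds of energy, the first reaction's barrier is the higher in both: by 3.9 kcal/mol in electronic energy and by 5.9 kcal/mol in free energy (low modes after Grimme, 1 M), a gap wider by 2.0 kcal/mol.
B: How common is this order of the zero-point steps among such pairs?
A: As in 66 of 100 pairs of this kind, the reaction whose molecule ends as more has the lower zero-point step.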